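Notes to self on this step. Start at the reactant end of the path, with both partners as drawn and nothing yet joined between them: `CC[C:9]#[N+:2][N-:8]C.C[Si](C)(C)[C:5]#[CH:4]>>CC[c:9]1[n:2][n:8](C)[cH:4][c:5]1[Si](C)(C)C`. As drawn, from left to right, this step is a 1,3-dipolar cycloaddition of a nitrile imine to an alkyne.

Take the left side atom by atom. In `CC[C:9]#[N+:2][N-:8]C`, C9 carries an ethyl group and is drawn with a triple bond to N2. N2 bears the formal positive charge and has no group of its own. It is joined to N8, which bears the formal negative charge and a methyl group. In `[CH:4]#[C:5][Si](C)(C)C`, C5 carries the trimethylsilyl group, C4 carries a hydrogen, and the two are joined by a triple bond. On the left the two partners share no bond at all.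

Now the right side. `CC[c:9]1[n:2][n:8](C)[cH:4][c:5]1[Si](C)(C)C` holds a five-membered ring of three carbons and two nitrogens: C9 is joined to N2, N2 to N8, N8 to C4, C4 to C5, and C5 back to C9. The ethyl group stays on C9, the methyl group on N8, the trimethylsilyl group on C5, and C4 keeps its hydrogen. Comparing the two sides, two bonds form: C9-C5 and N8-C4. C9-N2 and C5-C4 are triple on the left and are ring bonds on the right, and the drawn ring carries no formal charges.

Two conventions for everything below. The setting, unless another is named: electronic energy, B3LYP-D3(BJ)/def2-SVP, the gas phase; a barrier is measured from the complex of the two partners. Also, by bond order is meant the Wiberg bond order in the IAO basis. Along the path the bonds change in one stage.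

Where does the transition state lie? The transition state comes at 23% of the stretch of the path in which the bonds change. Now look at C9-C5 and N8-C4: once 23% of the stretch of the path in which the bonds change lies behind, the electronic energy at B3LYP-D3(BJ)/def2-SVP in the gas phase has come to 8.1 kcal/mol above the complex of the two partners; C9-C5 measures 2.48 Å (bond order 0.20), N8-C4 measures 2.28 Å (0.23).

How high is the barrier? The calculation gives a barrier of 8.1 kcal/mol in electronic energy above the complex of the two partners at B3LYP-D3(BJ)/def2-SVP in the gas phase. Right beside it, the same path has a barrier of 10.1 kcal/mol in electronic energy above the complex of the two partners at ωB97M-V/def2-TZVP//B3LYP-D3(BJ)/def2-SVP in the gas phase.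

Is the transition state early or late? Early or late is judged here by the bond orders: on average the two forming bonds have come 16% of their way at the transition state (early under 40%, late over 60%), which makes it early; the place on the way, in per cent of the stretch, is a second measure.

Then back to C9-C5 and N8-C4: once 75% of the stretch of the path in which the bonds change lies behind, the electronic energy at B3LYP-D3(BJ)/def2-SVP in the gas phase has come to 48.4 kcal/mol below the complex of the two partners; C9-C5 measures 1.83 Å (bond order 0.95), N8-C4 measures 1.55 Å (1.03).

The path goes on beyond the point at 75% of that stretch: the energy there is still 52.9 kcal/mol above the minimum at the product end of the path. For the whole step, the calculation finds a reaction energy of -101.3 kcal/mol in electronic energy between the minima at the two ends of the path at B3LYP-D3(BJ)/def2-SVP in the gas phase.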